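Start with the groups on the drawing: one saturated carbon carries a methyl group and two amino groups, and one methylene away stands an alkene carbon with an amino group of its own: `C[C:1](N)([NH2:8])[CH2:5][C:7](N)=[CH2:9]>>N[C:7]([CH3:9])=[CH2:5].[H]/[N:8]=[C:1](\C)N`. The class of this step gathers steps that start from one molecule, drawn from two public data sets and recomputed at one level, in each of which, as here, a carbon-hydrogen bond forms, a carbon-carbon bond breaks, a hydrogen-nitrogen bond breaks, a carbon-carbon single bond becomes a double bond, a carbon-nitrogen single bond becomes a double bond and a carbon-carbon double bond becomes a single bond. The sorting looks at the changing bonds and at which of them share an atom, at nothing beyond in the molecule; the members hold up to 10 non-hydrogen atoms. The starting material is a single open-chain molecule. The saturated carbon is C1, and the nitrogen that reacts is N8, one of the two amino groups on C1, with H8 among its hydrogens. The methylene C5 joins C1 to C7, and C7 carries the third amino group of the molecule and a double bond to the methylene end C9. Two bonds break: N8-H8 and C1-C5, the link that holds the chain in one piece. One bond forms, C9-H8, and it puts the hydrogen from N8 on C9. At the saddle point the reacting atoms H8, N8, C1, C5, C7 and C9 form a ring of six atoms. C1-N8 rises to a double bond, which leaves N8 with one hydrogen and makes the C1 fragment an amidine. C7-C5 rises to a double bond and C9-C7 drops to a single bond. The other fragment is an amino-substituted alkene, in which C5 is the new methylene end and C9 the new methyl group on C7. In this class one molecule passes through the saddle point; level, geometries and harmonic frequencies: B3LYP-D3(BJ)/def2-SVP; an ideal gas, 298.15 K, 1 atm; barriers count from the minimum at the reactant end of the path. Three terms lead from the electronic barrier to the free energy of activation: zero-point energy, thermal enthalpy, and minus the temperature times the entropy, each as a change. The electronic barrier of this step, 40.8 kcal/mol, becomes 35.9 kcal/mol in free energy: the correction amounts to -4.9 kcal/mol. Among 44 steps of this class the correction runs from -5.0 kcal/mol to -2.7 kcal/mol in four cases of five, with -4.2 kcal/mol as its median; the step told here lies inside that range. To estimate a further step of this class, take 4.2 kcal/mol off its electronic barrier and expect to be within 1.5 kcal/mol, as for at least four in five counted steps. 40.8 kcal/mol less 4.2 kcal/mol leaves 36.6 kcal/mol; computed: 35.9 kcal/mol; the gap, 0.7 kcal/mol, lies inside the margin.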